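`C/[C:3](=[CH:8]\O)[NH:5][NH:9]N`

Question: how does H9 travel from N9 to C8 in `C/[C:3](=[CH:8]\O)[NH:5][NH:9]N`, and what does the journey cost?

The drawn structures come first. C3 carries a methyl group and is doubly bonded to C8, which bears a hydroxyl group and one hydrogen. C3 is also singly bonded to N5, a nitrogen with one hydrogen of its own. N5 is linked to N9, and N9 carries H9 and a terminal amino group. In the product `C/[C:3]([CH2:8]O)=[NH+:5]/[N-:9]N` the former H9 sits on C8. The list of changes is short: C8-H9 forms and N9-H9 breaks. As drawn, C3-C8 drops to a single bond and N5-C3 rises to a double bond. The product is drawn with a positive formal charge on N5 and a negative one on N9. The atoms N9, N5, C3, C8 and H9 make up a ring of five atoms at the transition state.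

What would one expect from these structures alone? The forecaster reasoned that the lone pair on N5 and the hydroxyl oxygen push electron density onto C8, but it was mistaken about the oxygen, which pushes pi density onto C3 instead. It thought that H9 on N9 was the acidic partner within reach of C8. The forecaster argued that a product with separated charges and no surrounding medium should lie high in energy, so the transition state should come late. It reasoned that the bent ring around the moving hydrogen and the missing driving force should make the barrier high. The forecaster thought that C8 is a soft carbon and would bind H9 only as the pi system reorganises, so N9-H9 should change before C8-H9. It expected a single saddle with no intermediate, and it pictured the pi shift as coupled to the hydrogen's motion.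

Now the path itself, from the reactant end. Two conventions are needed: what follows is electronic energy at B3LYP-D3(BJ)/def2-SVP in the gas phase wherever nothing else is named, with each barrier counted from the minimum at the reactant end of the path, and the charges are IAO charges and the bond orders are of Wiberg's kind, in the IAO basis. The thing to look at on the way up is where H9 stands between its two partners: at 24% of the stretch of the path in which the bonds change the electronic energy at B3LYP-D3(BJ)/def2-SVP in the gas phase is 13.7 kcal/mol above the minimum at the reactant end of the path, with C8-H9 at 1.93 Å (bond order 0.07), N9-H9 at 1.04 Å (0.83). The next question is where the top lies, and the calculation gives this answer: the transition state comes at 61% of the stretch of the path in which the bonds change. On its position: the blind forecast that the transition state would be late does not hold: judged by how far the bond changes have come, the transition state is central. The height of that top is a barrier of 28.4 kcal/mol in electronic energy above the minimum at the reactant end of the path at B3LYP-D3(BJ)/def2-SVP in the gas phase. A single-point energy on the same geometry gives a barrier of 32.4 kcal/mol in electronic energy above the minimum at the reactant end of the path at ωB97M-V/def2-TZVP//B3LYP-D3(BJ)/def2-SVP in the gas phase. On the height: the blind forecast of 39.0 kcal/mol for the barrier in electronic energy above the minimum at the reactant end of the path at B3LYP-D3(BJ)/def2-SVP in the gas phase came out 10.6 kcal/mol too high.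

Beyond the top, the same two distances to H9 are the ones to watch: at 74% of the stretch of the path in which the bonds change the electronic energy at B3LYP-D3(BJ)/def2-SVP in the gas phase is 22.8 kcal/mol above the minimum at the reactant end of the path, with C8-H9 at 1.24 Å (bond order 0.69), N9-H9 at 1.61 Å (0.22). Do the two bonds to H9 change one after the other? The calculation finds that N9-H9 is half changed at 60% of the stretch of the path in which the bonds change, and that C8-H9 is half changed at 61% of that stretch. On the sequence: the blind forecast that N9-H9 would change before C8-H9 along the path does not hold: along the path N9-H9 and C8-H9 change together. On the number of stages: the forecast that the path would run in one stage holds: the path runs in one stage.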